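Let us take this one slowly, and you start with the drawing. The reactant is `COC(=O)CCOC=O`, with labels `COC(=O)[CH2:1][CH2:2][O:3][CH:8]=[O:6]`. What sits on the reacting atoms? C1 carries the methyl ester group and the hydrogen H1. Its neighbour C2 is a methylene carbon, and it is joined through O3 to a formyl group, whose carbon is C8 and whose carbonyl oxygen is O6. The products are `C=CC(=O)OC` and `O=CO`.

Now list the bonds with me. H1-O6 forms. H1-C1 breaks. C2-O3 breaks. C1-C2 rises to a double bond, and that gives the alkene of the acrylate. In the formate part O3-C8 rises to a double bond, while C8-O6 drops to a single bond, so the oxygen that was the carbonyl oxygen ends up carrying H1. Count the atoms that take part: C1, C2, O3, C8, O6 and H1. At the transition state the reacting atoms form a ring of six atoms, and the carbonyl group of the methyl ester is s-cis to the forming C1-C2 double bond.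

What is open? Where on the path does the transition state lie? How high is it? Does the path run through one stage or several? And where does each of the three bonds that form or break stand as you walk from one end to the other?

Two conventions come next, and then you can walk. On bonds, by bond order is meant the Wiberg bond order in the IAO basis. On energies, unless something else is named, an energy here is an electronic energy at B3LYP-D3(BJ)/def2-SVP in the gas phase, and a barrier is counted from the minimum at the reactant end of the path.

Look at the hydrogen and at the ester oxygen on the way up. How close has H1 come to O6, and what holds C2 to O3? In the calculation, 24% into the stretch of the path in which the bonds change, the electronic energy at B3LYP-D3(BJ)/def2-SVP in the gas phase stands at 27.7 kcal/mol above the minimum at the reactant end of the path; H1-O6 is 1.56 Å long (bond order 0.12), H1-C1 is 1.11 Å long (0.74), C2-O3 is 1.71 Å long (0.77).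

Keep your eye on the same three bonds and ask for the top. Where is it? The computed path says that the transition state comes at 40% of the stretch of the path in which the bonds change, and judged by how far the bond changes have come, the transition state is central. How many stages are there? Here the path runs in one stage.

How high is the top? The path's own answer is a barrier of 41.5 kcal/mol in electronic energy above the minimum at the reactant end of the path at B3LYP-D3(BJ)/def2-SVP in the gas phase. A second energy on the same geometry gives a barrier of 45.3 kcal/mol in electronic energy above the minimum at the reactant end of the path at ωB97M-V/def2-TZVP//B3LYP-D3(BJ)/def2-SVP in the gas phase.

You asked about each bond on its own, so take them one by one. For the new bond to oxygen, H1-O6 reaches half of its change at 38% of the stretch of the path in which the bonds change. For the bond from carbon to hydrogen, H1-C1 reaches half of its change at 37% of that stretch. For the bond between the methylene carbon and the ester oxygen, C2-O3 reaches half of its change at 42% of that stretch.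

Now go past the top, toward the two products. What remains to look at? Check whether H1 still has any hold on C1, and how wide the gap between C2 and O3 has become. On the product side, 73% into the stretch of the path in which the bonds change, the electronic energy at B3LYP-D3(BJ)/def2-SVP in the gas phase stands at 27.8 kcal/mol above the minimum at the reactant end of the path; H1-O6 is 0.99 Å long (bond order 0.75), H1-C1 is 1.83 Å long (0.07), C2-O3 is 2.13 Å long (0.13).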